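Look at what sits on the reacting atoms in `[CH:7]#[N+:4][NH-:9].C1CC[C:2](C2OCCO2)=[CH:5]C1>>C1CC[C@:2]2(C3OCCO3)[NH:9][N:4]=[CH:7][C@@H:5]2C1`. On the small partner, C7 carries one hydrogen and N9 carries one hydrogen, and neither end has any other substituent. N4 stands between them with the formal plus charge, and N9 has the formal minus charge. The other partner is a six-membered carbon ring with one double bond, C5-C2. C5 carries a hydrogen. C2 carries a saturated five-membered ring with two oxygen atoms, attached through the carbon between those oxygens.

Two bonds must form: C7-C5 and N9-C2. This joins the hydrogen-bearing carbon of the small partner to the hydrogen-bearing alkene carbon, and it puts N9 on the carbon with the oxygen ring. C5-C2 drops to a single bond. C7-N4 is drawn triple on the left and double on the right. The drawn product has a new five-membered ring of C2, N9, N4, C7 and C5, fused to the six-membered carbon ring along C5-C2, and the oxygen ring remains on C2.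

The step drawn here, read from left to right, is a 1,3-dipolar cycloaddition of a nitrile imine to an alkene.

The saddle point and the minima on both sides were optimised at B3LYP-D3(BJ)/def2-SVP in the gas phase, and at the saddle point the reacting atoms form a ring of five atoms. Every other level here is a single point on those structures. How high is the barrier, how much energy does the step release, and how far do those two numbers differ from level to level?

Unless something else is named, barriers are counted from the separated molecules and given in electronic energy, in the gas phase, at B3LYP-D3(BJ)/def2-SVP. On that footing, the calculation has a barrier that comes to 5.2 kcal/mol above the separated molecules, in electronic energy at B3LYP-D3(BJ)/def2-SVP in the gas phase. Beside it stands a -63.8 kcal/mol reaction energy between the separate, relaxed molecules of the two sides, in electronic energy at B3LYP-D3(BJ)/def2-SVP in the gas phase.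

Now take a new basis set under the same functional. This level brings a barrier that comes to 4.4 kcal/mol above the separated molecules, in electronic energy at B3LYP-D3(BJ)/6-31G(d)//B3LYP-D3(BJ)/def2-SVP in the gas phase. Its energy for the whole step is a -64.7 kcal/mol reaction energy between the separate, relaxed molecules of the two sides, in electronic energy at B3LYP-D3(BJ)/6-31G(d)//B3LYP-D3(BJ)/def2-SVP in the gas phase. In electronic energy in the gas phase, the change from B3LYP-D3(BJ)/def2-SVP to B3LYP-D3(BJ)/6-31G(d)//B3LYP-D3(BJ)/def2-SVP moves the barrier, counted from the separated molecules, by 0.8 kcal/mol: the two values count as about the same.

Next comes a different functional on that same basis set. Here the computed result is a barrier that comes to 6.5 kcal/mol above the separated molecules, in electronic energy at M06-2X/6-31G(d)//B3LYP-D3(BJ)/def2-SVP in the gas phase. For the whole step there is a -73.5 kcal/mol reaction energy between the separate, relaxed molecules of the two sides, in electronic energy at M06-2X/6-31G(d)//B3LYP-D3(BJ)/def2-SVP in the gas phase. In electronic energy in the gas phase, the change from B3LYP-D3(BJ)/def2-SVP to M06-2X/6-31G(d)//B3LYP-D3(BJ)/def2-SVP raises the barrier, counted from the separated molecules, by 1.3 kcal/mol.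

The remaining level pairs a third functional with the basis set used for the optimised structures. It delivers a barrier that comes to 5.0 kcal/mol above the separated molecules, in electronic energy at PBE0-D3(BJ)/def2-SVP//B3LYP-D3(BJ)/def2-SVP in the gas phase. The whole step stands at a -72.9 kcal/mol reaction energy between the separate, relaxed molecules of the two sides, in electronic energy at PBE0-D3(BJ)/def2-SVP//B3LYP-D3(BJ)/def2-SVP in the gas phase. In electronic energy in the gas phase, the change from B3LYP-D3(BJ)/def2-SVP to PBE0-D3(BJ)/def2-SVP//B3LYP-D3(BJ)/def2-SVP moves the barrier, counted from the separated molecules, by 0.2 kcal/mol: the two values count as about the same. Outside that comparison, ωB97M-V/def2-TZVP, which benchmarks usually find more accurate, gives this step a barrier of 9.7 kcal/mol and a reaction energy of -68.8 kcal/mol on the same geometries.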